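`C[C@H:3]1[CH:8]=[C:7](c2ccc(C(F)(F)F)cc2)[CH2:4][C:6](=O)[O:1]1`

I begin with the ring. It has six atoms: O1, C3, C8, C7, C4 and C6. C3 carries a methyl group and one hydrogen. C3 is also bonded to O1. C8 links C3 to C7 and bears one hydrogen, and its link to C7 is the double bond. C7 carries an aryl ring, and that aryl ring bears the trifluoromethyl group. C4 is a methylene carbon with two hydrogens, set between C7 and C6. C6 is the carbonyl carbon, and its second oxygen is the ring atom O1. So O1 is bonded to C3 and to C6.

I write the step out: `C[C@H:3]1[CH:8]=[C:7](c2ccc(C(F)(F)F)cc2)[CH2:4][C:6](=O)[O:1]1>>C/[CH:3]=[CH:8]/[C:7](c1ccc(C(F)(F)F)cc1)=[CH2:4].O=[C:6]=[O:1]`.

As drawn, from left to right, this step is a retro-hetero-Diels-Alder loss of carbon dioxide from a 3,6-dihydro-2-pyranone to a diene.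

I read the changes off the drawing. Two bonds break: C3-O1 and C4-C6. C6 leaves with both its oxygens as carbon dioxide. O1-C6 rises to a double bond. C3, C8, C7 and C4 remain as the diene. C4-C7 rises to a double bond. C8-C3 rises to a double bond. C7-C8 drops to a single bond. The methyl group stays on C3 and the aryl ring stays on C7. That much is settled by the structures.

Now I set down what the forecaster made of them, and I keep it apart from the numbers. The forecaster expected a single transition state and no intermediate. It concluded that the path would run in one stage.

The forecaster reasoned that the two breaking bonds would differ. It thought that stretching C3-O1 would put positive character on C3 and spread it through the allylic system onto C7. It judged that the carbon-carbon bond C4-C6 would be less inclined to stretch. It concluded that C3-O1 would change ahead of C4-C6.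

The forecaster thought that the aryl group on C7 should help the developing conjugation and trim the barrier somewhat. It argued that two sigma bonds would be breaking with only partial compensation from the new pi system and from carbon dioxide. It assumed that the product side would lie well above the reactant in electronic energy. It concluded that the transition state would be late and would resemble the separating fragments. It guessed a figure for the barrier on the same argument.

Now I turn to the calculation. The level is B3LYP-D3(BJ)/def2-SVP in the gas phase and the energies are given in electronic energy, unless something else is named; a barrier is counted from the minimum at the reactant end of the path. By bond order is meant the Wiberg bond order in the IAO basis, by charge the IAO charge.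

The shape of the path comes up at once. The blind forecast that the path would run in one stage holds: the path has a single stage.

Where is the summit? The transition state lies at 51% of the stretch of the path in which the bonds change.

I look at the two breaking bonds in that neighbourhood. 50% into the stretch of the path in which the bonds change, the electronic energy at B3LYP-D3(BJ)/def2-SVP in the gas phase stands at 32.0 kcal/mol above the minimum at the reactant end of the path; C4-C6 is 1.69 Å long (bond order 0.71), C3-O1 is 2.23 Å long (0.26).

Now the height of the summit. The calculation finds a 32.0 kcal/mol barrier in electronic energy above the minimum at the reactant end of the path at B3LYP-D3(BJ)/def2-SVP in the gas phase. Beside it stands a 38.0 kcal/mol barrier in electronic energy above the minimum at the reactant end of the path at ωB97M-V/def2-TZVP//B3LYP-D3(BJ)/def2-SVP in the gas phase. On the height of the climb, the blind forecast of 38.0 kcal/mol for the barrier in electronic energy above the minimum at the reactant end of the path at B3LYP-D3(BJ)/def2-SVP in the gas phase lies 6.0 kcal/mol over the calculated value.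

Next I want the sequence. Do the two breaking bonds move in step, or does one run ahead? C3-O1 is half changed at 36% of the stretch of the path in which the bonds change, and C4-C6 is half changed at 65% of that stretch. At the transition state, C3-O1 is further along than C4-C6. The blind forecast that C3-O1 would change before C4-C6 along the path holds: along the path C4-C6 lags behind C3-O1.

That leaves the position of the saddle point. The forecast that the transition state would be late does not hold: judged by how far the bond changes have come, the transition state is central.

I go on to the far edge of the stretch and check the same two bonds. 100% into the stretch of the path in which the bonds change, the electronic energy at B3LYP-D3(BJ)/def2-SVP in the gas phase stands at 14.3 kcal/mol above the minimum at the reactant end of the path; C4-C6 is 2.40 Å long (bond order 0.08), C3-O1 is 2.55 Å long (0.02).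

The point at 100% of that stretch is not the path's end: its energy stands 14.4 kcal/mol above the minimum at the product end of the path. The step has a reaction energy of -0.1 kcal/mol in electronic energy between the minima at the two ends of the path at B3LYP-D3(BJ)/def2-SVP in the gas phase. At this level and between these minima, the product side lies lower than the forecaster assumed in placing it well above the reactant.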